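`C[Si](C)(C)[C:3]1=[CH:10][C@@H:1]2[O:6][C:4](=O)[C@H:2]1[CH:11]=[C:9]2C(F)F>>C[Si](C)(C)[c:3]1[cH:10][cH:1][c:9](C(F)F)[cH:11][cH:2]1.O=[C:4]=[O:6]`

`C[Si](C)(C)[C:3]1=[CH:10][C@@H:1]2[O:6][C:4](=O)[C@H:2]1[CH:11]=[CH:9]2>>C[Si](C)(C)[c:3]1[cH:10][cH:1][cH:9][cH:11][cH:2]1.O=[C:4]=[O:6]`

The pair shown is made of two reactions of a single class: each time, from left to right as drawn, a retro-Diels-Alder loss of carbon dioxide from the bicyclic adduct of a 2-pyrone and an alkyne.

Same in both members: the left-hand side is one bicyclic molecule, a six-membered carbon ring with a trimethylsilyl group and a two-atom bridge made of a ring oxygen and a carbonyl carbon. Atom by atom, the bridge runs from C1 through O6 and C4 to C2, and the trimethylsilyl group stands on C3. The drawn double bonds of the carbon ring are C3-C10 and C11-C9. The right-hand side has two molecules: carbon dioxide, made of C4, O6 and the carbonyl oxygen, and a benzene ring that carries the trimethylsilyl group on C3.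

Gone on the right: C2-C4 and C1-O6, which both break. Nothing new joins two atoms that were unbonded on the left. O6-C4 rises to a double bond. C2-C3, C2-C11, C10-C1 and C1-C9, all drawn single on the left, gain double-bond character. C3-C10 and C11-C9 end up as ring bonds of the benzene ring.

The one changed group sits on C9, on both sides: difluoromethyl in the difluoromethyl member, hydrogen in the hydrogen member. C9 is in neither breaking bond. It is bonded to C1, one end of C1-O6, and C11 links it to C2, one end of C2-C4. Two of the ring bonds that change, C1-C9 and C11-C9, are on C9 itself.

One definition serves both members: right-hand side less left-hand side, taken between the separate, relaxed molecules of the two sides; reaction energies are ranked with their signs, the more negative being the lower, and not ranked at 1.0 kcal/mol or less apart; the structures of reactants and products were optimised once, at B3LYP-D3(BJ)/def2-SVP, and both levels use them; neither the kind of energy nor the medium changes: each number is an electronic reaction energy in the gas phase.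

The difluoromethyl member has a reaction energy of -49.9 kcal/mol at B3LYP/def2-SVP, the hydrogen member one of -51.0 kcal/mol; the hydrogen member's reaction energy is the lower of the two, by 1.1 kcal/mol.

For the reaction energy at B3LYP-D3(BJ)/def2-SVP the calculation returns -43.9 kcal/mol for the difluoromethyl member and -45.2 kcal/mol for the hydrogen member: the hydrogen member is lower in reaction energy by 1.3 kcal/mol.

Subtracting the difluoromethyl member's reaction energy from the hydrogen member's gives the energy of a formal exchange: the hydrogen member's reaction forwards, the difluoromethyl member's backwards.

The shifts from B3LYP/def2-SVP to B3LYP-D3(BJ)/def2-SVP are +6.0 kcal/mol (the difluoromethyl member) and +5.8 kcal/mol (the hydrogen member); the difference was -1.1 kcal/mol and becomes -1.3 kcal/mol: a change of 0.2 kcal/mol.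

In this class, where 329 pairs of 247 reactions are counted, 0.2 kcal/mol is the median size of a difference's change, 5.8 kcal/mol that of a reaction energy's shift; in eight pairs out of ten the change is 0.4 kcal/mol or less; ranking is possible at B3LYP/def2-SVP for 251 pairs: at B3LYP-D3(BJ)/def2-SVP the ranking comes out the same in 239, opposite in none, too close to call in 12; this pair was itself counted for the class.

On a further pair from this class, take the difference at B3LYP-D3(BJ)/def2-SVP to be its value at B3LYP/def2-SVP: within 0.4 kcal/mol of that value eight times out of ten; of the 251 ranked pairs the ranking survives in 239; one reaction energy alone shifts by 5.8 kcal/mol in the median, at least double the 0.2 kcal/mol of a difference; what is measured is the change of level, not the error of either level.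

Carried over unchanged, this pair's difference would be off by 0.2 kcal/mol, within the 0.4 kcal/mol allowed; at B3LYP/def2-SVP as at B3LYP-D3(BJ)/def2-SVP, the lower reaction energy belongs to the hydrogen member.

How often such an estimate holds was counted on some computed cases of the class; for further cases it may hold less often.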